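What stands on and beside the reacting atoms? The reactant is `COC(=O)Oc1cc[c:2](-[c:6]2[n:7][o:3][c:1](=O)[o:9]2)cc1`. Its six-membered carbon ring bears two groups, para to each other: a methyl carbonate group, held through an oxygen atom, and a dioxazolone. That heterocycle is a five-membered ring of two carbons, two oxygens and one nitrogen.

Where is it attached? The aryl carbon C2 is bonded to the ring carbon C6. Going round the heterocycle from C6, the atoms are N7, O3, C1 and O9, and O9 is bonded back to C6. C1 is a carbonyl carbon set between O3 and O9. N7 has C6 and O3 as its neighbours, so the nitrogen-oxygen bond is a ring bond.

What does the step turn this into? As drawn, the reaction is `COC(=O)Oc1cc[c:2](-[c:6]2[n:7][o:3][c:1](=O)[o:9]2)cc1>>COC(=O)Oc1cc[c:2]([N:7]=[C:6]=[O:9])cc1.O=[C:1]=[O:3]`. One product is the aryl isocyanate `COC(=O)Oc1ccc(N=C=O)cc1`, and the other is carbon dioxide, `O=C=O`.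

Which bonds have to change to get there? The aryl group changes its point of attachment from carbon to nitrogen: C2-C6 breaks and C2-N7 forms. The ring opens at N7-O3, which breaks, and C1-O9 breaks as well. That frees C1 with O3 and its carbonyl oxygen, and O3-C1 rises to a double bond: this unit is the carbon dioxide. C6 stays bonded to N7 and O9, and C6-O9 rises to a double bond, which completes the isocyanate group on C2. One bond forms, three break and two rise to double bonds, all in the same step. None of the bonds of the methyl carbonate group is touched.

How high is the barrier of this step?

Each number in a solvent rests on single points at the gas-phase geometries, in electronic energy at B3LYP-D3(BJ)/def2-SVP, and is set against the gas phase; the barrier is counted from the minimum at the reactant end of the path; up to 0.5 kcal/mol counts as about the same.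

The calculation finds a barrier of 41.9 kcal/mol in the gas phase.

In acetonitrile the conductor-like model lowers the barrier by 0.1 kcal/mol and SMD lowers it by 0.3 kcal/mol: both count as about the same as in the gas phase.

In toluene the conductor-like model leaves the barrier unchanged to the tenth of a kcal/mol and SMD leaves it unchanged to the tenth of a kcal/mol: both count as about the same as in the gas phase.

Between the two solvents in the conductor-like model the barrier differs by 0.1 kcal/mol, which counts as about the same.

The charges are IAO charges.

The labelled atoms are the aryl carbon C2 and the heterocycle's atoms C6, N7, O3, C1 and O9, and the bonds that change at them are C2-N7, which forms, C2-C6, N7-O3 and C1-O9, which break, and C6-O9 and O3-C1, which rise to double bonds.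

Signs aside, the labelled atoms bear 0.35 e more charge at the transition state than at the reactant end of the path.

Take 100 steps computed alike whose labelled atoms bear over 0.10 e more charge, signs aside, at the transition state: acetonitrile in the conductor-like model lowers the barrier in 62 of them, leaves it about the same in 21 and raises it in 17; this step is among the 21 with about the same barrier; in SMD acetonitrile leaves this step's barrier about the same.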